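In `O=[C:4]=[C:3](F)F.COC[C:7]#[CH:2]>>COC[C:7]1=[CH:2][C:3](F)(F)[C:4]1=O`, two fluorine atoms sit on C3, which is double-bonded to C4, and C4 also carries a doubly bonded oxygen atom. C2 is the alkyne end that bears a hydrogen atom, while C7, the inner alkyne carbon, bears a methylene group linked through oxygen to a methyl group. As drawn, from left to right, this step is a [2+2] cycloaddition of a ketene with an alkyne to a cyclobutenone. Partner A is `O=[C:4]=[C:3](F)F`, which bears C3 and C4, and partner B is `[CH:2]#[C:7]COC`, which bears C2 and C7. Two bonds must form, C3-C2 and C4-C7, and each joins a carbon of one reactant to a carbon of the other. The ring of the product has four atoms. C3-C4 is double in partner A and single in the product, and C7-C2 is triple in partner B and double in the product.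

Throughout, bond orders are Wiberg bond orders in the IAO basis and charges are IAO charges, at B3LYP-D3(BJ)/def2-SVP. Do the new bonds form in one stage or in two, and does one of them run ahead? Which partner gives electrons to the other? What does it cost to bend each partner into shape? How high is the barrier, and where does the step end?

Along the path the bonds change in one stage, and the saddle point has a single imaginary frequency of 300i cm-1. Its optimised geometry shows lengths of 2.77 Å for C3-C2 and 1.95 Å for C4-C7 at the transition state. For comparison, the finished ring has C3-C2 measuring 1.52 Å at the product end of the path and C4-C7 measuring 1.50 Å. How far has each new bond come? C4-C7 has made 35% of its change in bond order at the transition state, whereas C3-C2 has made 10% of its change in bond order. Along the path C3-C2 lags behind C4-C7. The two multiple bonds stand at a bond order of 1.46 for C3-C4 at the transition state and a bond order of 2.47 for C7-C2. Where does this point lie between reactants and product? The transition state is early, and the two forming bonds have made 22% of their change in bond order on average at the transition state.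

The direction of electron flow comes from the charges: partner B has given up 0.20 e of charge at the transition state, and partner A has taken up 0.20 e of charge at the transition state. Of the two frontier orbital pairings, the gap from the HOMO of partner A to the LUMO of partner B at B3LYP-D3(BJ)/def2-SVP, 7.2 eV, is larger than the gap from the HOMO of partner B to the LUMO of partner A at B3LYP-D3(BJ)/def2-SVP, 4.6 eV.

Now the energies. The level is ωB97M-V/def2-TZVP//B3LYP-D3(BJ)/def2-SVP in the gas phase, the energies are given in electronic energy with zero-point energy and a barrier is counted from the separated molecules, unless something else is named. The calculation gives a barrier of 8.7 kcal/mol above the separated molecules, in electronic energy with zero-point energy at ωB97M-V/def2-TZVP//B3LYP-D3(BJ)/def2-SVP in the gas phase. The cost of bending each partner appears in a separate analysis, where the electronic distortion energy of partner B at B3LYP-D3(BJ)/def2-SVP in the gas phase, 3.0 kcal/mol, is smaller than that of partner A, 14.8 kcal/mol. In that analysis, the 14.8 kcal/mol of electronic energy to distort partner A, the 3.0 kcal/mol of electronic energy to distort partner B and the electronic interaction energy of -14.2 kcal/mol between them add up to the barrier of 3.6 kcal/mol in electronic energy above the separated molecules at B3LYP-D3(BJ)/def2-SVP in the gas phase. The step closes with a -70.6 kcal/mol reaction energy between the separate, relaxed molecules of the two sides, in electronic energy with zero-point energy at ωB97M-V/def2-TZVP//B3LYP-D3(BJ)/def2-SVP in the gas phase.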